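How high is the barrier for opening this chlorinated four-membered ring, and how much of its transition state can be worked out from the structures alone?

Let us begin with what the forecaster could see, and what it could not. It had the two structures, the bonds that change, the level, the medium and the question; it had no number of the calculation. You can stand in the same place, so here is the step as drawn: `O=[C:1]1[CH:6]=[C:5](C2OCCO2)[C@@H:9]1Cl>>O=[C:1]=[CH:6]/[C:5](C1OCCO1)=[CH:9]\Cl`.

As drawn, from left to right, this step is an electrocyclic ring opening of a cyclobutenone to a vinylketene.

Read the left side slowly. A four-membered ring holds C1, C6, C5 and C9. C1 carries the carbonyl oxygen, C9 carries the chlorine, and C5 carries the acetal group, a five-membered ring with two oxygens. Now read the right side. The four-membered ring is gone: C1-C9 breaks, C1-C6 rises to a double bond, C5-C9 rises to a double bond, and C6-C5 drops to a single bond.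

From there the forecaster began to estimate. It expected the carbonyl group to ease the opening, with density from the developing ketene draining into it. The forecaster judged that the chlorine on C9 would turn inward, toward the side of C6. It reasoned that a filled orbital of the chlorine should press on the lobe of the breaking bond, and that this would add a penalty to the barrier. The forecaster thought the acetal group on C5 would mainly stabilise the developing conjugated system. The forecaster guessed a figure for the barrier from these points. For the transition state, it pictured a partly twisted ring and a stretched C1-C9. The forecaster judged the reaction close to thermoneutral, so the transition state should sit centrally between reactant and product.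

Now let us turn to the calculation, taking one item at a time. Unless something else is named, an energy here is a free energy (low modes after Grimme, 1 atm) at ωB97M-V/def2-TZVP on geometries from B3LYP-D3(BJ)/def2-SVP in the gas phase, and a barrier is counted from the reactant at its lowest located minimum. For the opening of this ring, the calculation gives a barrier of 32.4 kcal/mol in free energy (low modes after Grimme, 1 atm) above the reactant at its lowest located minimum at ωB97M-V/def2-TZVP//B3LYP-D3(BJ)/def2-SVP in the gas phase. The blind forecast of 29.0 kcal/mol for the barrier in free energy (low modes after Grimme, 1 atm) above the reactant at its lowest located minimum at ωB97M-V/def2-TZVP//B3LYP-D3(BJ)/def2-SVP in the gas phase lies 3.4 kcal/mol under the calculated value. Across the whole step, the two sides are related by a -7.0 kcal/mol reaction energy in free energy (low modes after Grimme, 1 atm) between the separate, relaxed molecules of the two sides at ωB97M-V/def2-TZVP//B3LYP-D3(BJ)/def2-SVP in the gas phase. At this level, the step lies further downhill in free energy than the forecaster's guess of close to thermoneutral. The path has a single stage.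

Next comes the geometry, and one definition is needed for it. By bond order is meant the Wiberg bond order in the IAO basis, by charge the IAO charge, at B3LYP-D3(BJ)/def2-SVP. The optimised path runs from C1-C9 at 1.57 Å at the reactant end of the path to C1-C9 at 2.15 Å at the transition state. The forecast of 2.12 Å for C1-C9 is 0.03 Å shorter than the calculated value and counts as a hit.

Stay with the two atoms of that bond for a moment and compare their charges. The carbonyl carbon shows a charge of 0.38 e on C1 at the reactant end of the path and then a charge of 0.41 e on C1 at the transition state. The carbon bearing the chlorine shows a charge of -0.15 e on C9 at the reactant end of the path and then a charge of -0.25 e on C9 at the transition state.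

Then look at all four bonds on the list at the saddle point. The breaking bond comes with a bond order of 0.40 for C1-C9, and C1-C9 has made 59% of its change in bond order. The remaining three bonds show a bond order of 1.33 for C1-C6, a bond order of 1.31 for C5-C9 and a bond order of 1.41 for C6-C5.

That leaves one question: where on the path does the saddle point stand? The blind forecast that the transition state would be central holds: the saddle point is central.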